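`N#C[C@H:9]1[C:1](=O)[CH:2]=[C:4]1c1ccco1`

One bond has to be broken here, C1-C9, and three others change their order: C1-C2 rises to a double bond, C4-C9 rises to a double bond, and C2-C4 drops to a single bond. No pair of atoms that is unbonded in the starting structure becomes bonded in the product. The whole change is written `N#C[C@H:9]1[C:1](=O)[CH:2]=[C:4]1c1ccco1>>N#C/[CH:9]=[C:4](/c1ccco1)[CH:2]=[C:1]=O`.

The reactant, `N#C[C@H]1C(=O)C=C1c1ccco1`, is a ketone built on a four-membered carbocycle with one double bond in the ring. With its labels it reads `N#C[C@H:9]1[C:1](=O)[CH:2]=[C:4]1c1ccco1`. Going round the ring, C1 is the carbonyl carbon, C2 carries one hydrogen, C4 carries a furan ring, and C9 carries one hydrogen and a cyano group and closes the ring back to C1. The furan ring is attached through its carbon next to the furan oxygen. C9 is the one stereogenic centre of the drawn reactant. The atoms of the breaking bond are thus the carbonyl carbon and the carbon that bears the cyano group, and the furan ring stands on the neighbour of that second carbon.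

The product, `N#C/C=C(\C=C=O)c1ccco1`, is an open chain, labelled `N#C/[CH:9]=[C:4](/c1ccco1)[CH:2]=[C:1]=O`, and the four-membered ring is gone. One end of the chain is a cumulated unit of C2, C1 and the oxygen, which stays on C1. At the other end stands C9, which keeps its hydrogen and its cyano group. C4 keeps the furan ring and lies inside the chain, bonded to both C2 and C9. The stereocentre of the reactant has given way to a double bond of defined geometry: as drawn, the cyano group lies on the same side of it as C2, across from the furan ring.

This reaction's class has a card, which rests on 59 reactions of our own computing; each is, as drawn, an electrocyclic ring opening of a cyclobutenone to a vinylketene, and has a path that joins its two ends; all of them are computed here along the path that forms the new stereogenic double bond in the (E) form, and have an aryl or hetaryl group as their varied group. A barrier counts from the minimum at the reactant end of the path; all energies are electronic, at ωB97M-V/def2-TZVP//B3LYP-D3(BJ)/def2-SVP in the gas phase. The card's median barrier is 29.2 kcal/mol, and eight of ten of its barriers lie between 24.1 kcal/mol and 37.2 kcal/mol. With each member left out in turn, the median of the others misses its barrier by 4.5 kcal/mol on the mean and comes within two kcal/mol for 20% of them. For this reaction the estimate, the median of the other members, is 29.2 kcal/mol. The calculation gives a barrier of 23.5 kcal/mol. That lies under the lower end of the span of the card's middle eight tenths. The estimate missed by 5.7 kcal/mol, too high; that is larger than the card's mean error of 4.5 kcal/mol. At the saddle point, for C1-C9 eight of ten of the card's reactions have 2.11 Å to 2.17 Å, the card estimates 2.13 Å, and the calculation gives 2.16 Å. As judged by how far its bonds have changed, the saddle point is late.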